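Bonds to be made and broken in `CC[C@@H:9]1C[CH:8]=[CH:2][CH:7]=[CH:1]1>>CC[C:9]1=[CH:1][CH:7]=[CH:2][CH2:8]C1`: H9-C8 forms and H9-C9 breaks. As drawn, from left to right, this step is a [1,5]-sigmatropic hydrogen shift.

Reactant first, `CC[C@H:9]1[CH:1]=[CH:7][CH:2]=[CH:8]C1`: a cyclohexadiene with one ethyl group on the ring. Its six ring atoms are C9, C1, C7, C2, C8 and one unlabelled methylene carbon, which links C8 back to C9. Worth keeping the connectivity straight: the two double bonds are C1-C7 and C2-C8, joined through the single bond C7-C2, and C9 is tied to C1 by a single bond. C9 is the busy atom. It bears the ethyl group, H9, the methylene carbon and C1, and it is drawn as a stereocentre with a defined configuration. C1, C7, C2 and C8 carry one hydrogen each and no substituent.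

Counted along the chain C9, C1, C7, C2, C8, H9 starts on one end and finishes on the other. The double bonds get redrawn along the same chain: C1-C7 drops to a single bond, C2-C8 drops to a single bond, C9-C1 rises to a double bond, and C7-C2 rises to a double bond. The ethyl group and the methylene carbon are bystanders as drawn, and every ring atom keeps the same two ring neighbours. Both species are neutral, with the same formula, so this is an isomerisation.

New in the product, `CC[C:9]1=[CH:1][CH:7]=[CH:2][CH2:8]C1`: the diene now runs C9, C1, C7, C2, and C9 is a double-bonded ring carbon bearing the ethyl group. C8 is a methylene carbon holding the former H9 and its original hydrogen, and it stands next to the unlabelled methylene carbon.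

On geometries from B3LYP-D3(BJ)/def2-SVP throughout: electronic energies in the gas phase, with barriers from the reactant at its lowest located minimum. 40.4 kcal/mol at B3LYP-D3(BJ)/def2-SVP, 41.0 kcal/mol at B3LYP-D3(BJ)/def2-TZVP: this step's barrier moves by +0.6 kcal/mol between the two. Eight of ten of the 502 steps of its class computed alike show a move between +0.7 kcal/mol and +1.9 kcal/mol, with a median of +1.4 kcal/mol: this step lies under the lower end of that span. In eight of ten or more of these steps the class's median, added to the barrier at B3LYP-D3(BJ)/def2-SVP, gave the barrier at B3LYP-D3(BJ)/def2-TZVP to within 0.7 kcal/mol: on a next step of the class computed alike allow for that much. Held against this step: the sum, 41.8 kcal/mol, lies 0.8 kcal/mol from the barrier at B3LYP-D3(BJ)/def2-TZVP, 41.0 kcal/mol: outside the allowance.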